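Question: for the fragmentation `C[O:5][CH2:2][NH:4][C:7]#N>>[NH:4]=[CH2:2].C[O:5][C:7]#N`, how far does the computed barrier differ from one level of theory to another when the structures are kept?

Answer. Start from the reactant as drawn, `C[O:5][CH2:2][NH:4][C:7]#N`. The methylene carbon C2 carries two heteroatoms: the oxygen O5, which also bears a methyl group, and the nitrogen N4, which bears one hydrogen. N4 is in turn bonded to C7, the carbon of the cyano group. The products are `[NH:4]=[CH2:2]` and `C[O:5][C:7]#N`, so the cyano group has to pass from nitrogen to oxygen. In terms of bonds, O5-C7 forms while N4-C7 breaks and C2-O5 breaks. C2-N4 rises to a double bond. At the saddle point the reacting atoms C2, N4, C7 and O5 form a ring of four atoms.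

The saddle point and the minima on both sides of it were optimised at B3LYP-D3(BJ)/def2-SVP in the gas phase; the other two levels are single points on these structures. As to the convention for the energies, what follows is electronic energy at B3LYP-D3(BJ)/def2-SVP in the gas phase wherever nothing else is named, with each barrier counted from the minimum at the reactant end of the path.

Two things are open. What does each change of level do to the barrier? How high is the barrier at each level, and what is the reaction energy there?

The shifts come before the barriers. For the hop of the cyano group from N4 to O5, in electronic energy in the gas phase, the change from B3LYP-D3(BJ)/def2-SVP to M06-2X/def2-TZVP//B3LYP-D3(BJ)/def2-SVP raises the barrier, counted from the minimum at the reactant end of the path, by 7.2 kcal/mol. For the same saddle point, in electronic energy in the gas phase, the change from B3LYP-D3(BJ)/def2-SVP to ωB97M-V/def2-TZVP//B3LYP-D3(BJ)/def2-SVP raises the barrier, counted from the minimum at the reactant end of the path, by 3.1 kcal/mol.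

Now the barriers themselves, in the same order of levels: keeping the structures of the saddle point and of the minima on both sides as B3LYP-D3(BJ)/def2-SVP gave them, the barrier in electronic energy above the minimum at the reactant end of the path in the gas phase is 74.8 kcal/mol at B3LYP-D3(BJ)/def2-SVP, 82.1 kcal/mol at M06-2X/def2-TZVP and 77.9 kcal/mol at ωB97M-V/def2-TZVP.

The reaction energies remain. At the geometry's own level the fragmentation into the two products has a reaction energy of 26.7 kcal/mol in electronic energy between the minima at the two ends of the path at B3LYP-D3(BJ)/def2-SVP in the gas phase. The next level gives a reaction energy of 26.8 kcal/mol in electronic energy between the minima at the two ends of the path at M06-2X/def2-TZVP//B3LYP-D3(BJ)/def2-SVP in the gas phase. The remaining level yields a reaction energy of 25.2 kcal/mol in electronic energy between the minima at the two ends of the path at ωB97M-V/def2-TZVP//B3LYP-D3(BJ)/def2-SVP in the gas phase.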